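`C[C:9]#[N+:6][O-:5].COC[C:3]#[N:2]>>COC[c:3]1[o:5][n:6][c:9](C)[n:2]1`

`C[C:9]#[N+:6][O-:5].c1coc([C:3]#[N:2])n1>>C[c:9]1[n:6][o:5][c:3](-c2ncco2)[n:2]1`

Read from left to right, both reactions drawn here are of one class: each is a 1,3-dipolar cycloaddition of a nitrile oxide to a cyano group.

The single change between the two structures is the group on C3 of the cyano partner: a methoxymethyl group in the methoxymethyl member, an oxazol-2-yl ring in the oxazol-2-yl member. In the methoxymethyl member a methylene carbon joins C3 to the methoxy oxygen; in the oxazol-2-yl member C3 is bonded to the ring carbon that stands between the oxygen and the nitrogen of the oxazole. The other partner is the same in both: a nitrile oxide with a methyl group on C9, its chain running C9, N6, O5, with a formal positive charge on N6 and a formal negative charge on O5. Two bonds form, C9-N2 and O5-C3, and no bond breaks as drawn. C9-N6 and N2-C3, triple bonds in the reactants, remain in the product as ring bonds, and so does N6-O5. The changed group sits directly on a reacting atom, C3, which gains the bond to O5, and one atom away from N2. Each product holds a five-membered ring of C3, O5, N6, C9 and N2, with the methyl group on C9 and the varied group on C3; the oxazole ring of the oxazol-2-yl member stays intact beside it.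

For either member a barrier is the height above the separated molecules; the level B3LYP-D3(BJ)/def2-SVP and the gas phase hold for every barrier here; each structure is optimised at B3LYP-D3(BJ)/def2-SVP, and the harmonic frequencies are computed on it at the same level; a gap is called only where it is larger than 1.0 kcal/mol; the free energies are for 298.15 K, each molecule taken as an ideal gas at 1 atm; from two separated molecules a barrier in free energy also counts the free motion that is lost when the two move as one at the saddle point, which the electronic energy leaves out.

The barriers in electronic energy are 8.5 kcal/mol for the methoxymethyl member and 10.1 kcal/mol for the oxazol-2-yl member; the gap is 1.6 kcal/mol, and the lower barrier is the methoxymethyl member's.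

In free energy the barrier is 20.4 kcal/mol for the methoxymethyl member and 21.1 kcal/mol for the oxazol-2-yl member: 0.7 kcal/mol apart, and so too close to call.

The change from electronic energy to free energy moves the methoxymethyl member's barrier by +11.9 kcal/mol and the oxazol-2-yl member's by +11.0 kcal/mol; the gap between the two, counted as the oxazol-2-yl member's barrier less the methoxymethyl member's, changes from +1.6 kcal/mol to +0.7 kcal/mol, by 0.9 kcal/mol.

With 60 pairs of 45 reactions of this class counted, the same change of the kind of energy moves a barrier by 12.4 kcal/mol in the median and a pair's gap by 0.7 kcal/mol, sizes without sign; eight of ten gaps move by 1.2 kcal/mol or less; counted over the 44 pairs whose gap is called in electronic energy: the same order in free energy in 36, the other order in none, too close to call in 8; this pair is among those counted.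

For a further pair of this class, what the gap is in electronic energy serves as the estimate in free energy, and 1.2 kcal/mol is what eight of ten keep within; the barriers themselves move at least twice as far: 12.4 kcal/mol in the median against 0.7 kcal/mol; the 1.2 kcal/mol comes from the spread of the gaps' moves and holds nothing of the error of the harmonic treatment.

With 0.9 kcal/mol, the move of this pair's gap lies within the 1.2 kcal/mol that eight of ten keep; the methoxymethyl member has the lower barrier in electronic energy; in free energy the two are too close to call.

How often such an estimate holds was counted on some computed cases of the class; for further cases it may hold less often.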